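Bonds to make and break in `COC(=O)[c:1]1[n:4][n:7][n:5](C[Si](C)(C)C)[n:3]1>>COC(=O)[C:1]#[N+:3][N-:5]C[Si](C)(C)C.[N:4]#[N:7]`: C1-N4 and N5-N7 break, and no new pair of atoms gets joined. As drawn, from left to right, this step is a loss of dinitrogen from a 2-substituted tetrazole to a nitrile imine. The reactant `COC(=O)[c:1]1[n:4][n:7][n:5](C[Si](C)(C)C)[n:3]1` is a five-membered ring of one carbon and four nitrogens. Reading round it: C1, N4, N7, N5, N3, then back to C1. C1 carries a methyl ester through its carbonyl carbon. N5 carries a methylene group, and that methylene carries a trimethylsilyl group. Note for later: N4 and N7 leave the ring as a pair, giving `N#N`, drawn with a triple bond between them. The other product is the open chain `COC(=O)[C:1]#[N+:3][N-:5]C[Si](C)(C)C`. In it, C1 is drawn triple-bonded to N3, N3 has the formal positive charge and N5 has the formal negative charge. C1 now has the ester carbon and N3 as its two neighbours, and N5 has N3 and the methylene carbon as its two.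

Barriers are told in electronic energy, at B3LYP-D3(BJ)/def2-SVP; every structure stays as optimised in the gas phase; a solvent model changes the energy alone; each barrier stands above the reactant at its lowest located minimum. This step has a barrier of 41.1 kcal/mol in the gas phase and one of 43.4 kcal/mol in a conductor-like polarizable continuum model of toluene; that makes a shift of +2.3 kcal/mol. With 274 steps of this class counted, the shift of the barrier has +1.7 kcal/mol as its median and +0.6 kcal/mol to +2.0 kcal/mol as the span of eight in ten; this step, itself counted, lies above that span. If a further step of this class is in question, the estimate of the barrier in the conductor-like model of toluene is the value in the gas phase plus 1.7 kcal/mol; that estimate has a margin of 1.1 kcal/mol (so far does the span reach from its median); the margin tells how well the one medium's barrier can stand in for the other's, nothing on the continuum model's accuracy; more than half of the median shift is margin here (1.1 kcal/mol of 1.7 kcal/mol): the direction carries to a further step, the size much less so. With this step's own numbers the rule reads 41.1 kcal/mol plus 1.7 kcal/mol, or 42.8 kcal/mol; computed in the conductor-like model of toluene, the barrier is 43.4 kcal/mol, a distance of 0.6 kcal/mol, inside the margin; without the 1.7 kcal/mol of the rule the gap is 2.3 kcal/mol; the margin goes by the span's longer side, so a step past the end that lies nearer the median may still be inside it.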